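Which groups stand on or next to the reacting atoms of this step, `CC[C@H]1[C@H]([N+](=O)[O-])[C@@:7]2(C)[N:9]=[CH:1][C@@H:3]1[N:5]=[N:8]2>>CC[C@H]1[C@H]([N+](=O)[O-])[C:7](C)=[N:9][CH:1]=[CH:3]1.[N:5]#[N:8]`? C7 carries a methyl group and no hydrogen, and it is bonded to N8, to N9 and to the ring carbon that bears the nitro group. C3 carries a hydrogen, and it is bonded to N5, to C1 and to the ring carbon that bears the ethyl group. The nitro group therefore stands next to C7 and the ethyl group next to C3, and the two carbons that bear them are bonded to each other. C1 carries one hydrogen. N5, N8 and N9 carry no substituent.

As drawn, from left to right, this step is a retro-Diels-Alder loss of dinitrogen from the bicyclic adduct of an azine and an alkene.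

What is the starting molecule? In `CC[C@@H]1[C@@H:3]2[CH:1]=[N:9][C@@:7](C)([N:8]=[N:5]2)[C@H]1[N+](=O)[O-]`, C7 and C3 are the bridgeheads, and three bridges of two atoms each run between them. One bridge is the pair N8 and N5, joined by a double bond. A second is the pair N9 and C1, also joined by a double bond. The third is the pair of carbons that bear the nitro and ethyl groups. Any two of these bridges close a six-membered ring.

What comes out of it? The products are `CC[C@@H]1C=CN=C(C)[C@H]1[N+](=O)[O-]`, a single six-membered ring with one nitrogen in it, and dinitrogen, `N#N`.

Which bonds must break? The nitrogen pair is held to the rest of the molecule at two places, so C7-N8 breaks and N5-C3 breaks. Those are the two bonds that break, and the drawing shows no bond forming between atoms that start apart.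

Which of the remaining bonds change as drawn? C7-N9 rises to a double bond, and C3-C1 rises to a double bond. C1-N9 drops to a single bond. N8-N5 rises to a triple bond. The product ring thus holds the chain C7, N9, C1, C3 with a double bond at each end of it.

What stays as it was? The methyl group stays on C7, and the hydrogens stay on C3 and C1. The carbons that bear the nitro and ethyl groups keep those groups, stay bonded to each other, and stay bonded to C7 and C3 respectively.

Energies are electronic, at B3LYP-D3(BJ)/def2-SVP in the gas phase, counted from the minimum at the reactant end of the path; how far a bond has come means the share made of its change in Wiberg bond order between the path's two ends. The step has a barrier of 6.4 kcal/mol and a reaction energy of -35.7 kcal/mol. The saddle point has C7-N8 at 1.81 Å (bond order 0.57) and N5-C3 at 1.82 Å (bond order 0.58).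

There the two breaking bonds have come 37% of their way on the mean; in its class, 376 steps computed alike, the median is 39% and eight of ten lie between 36% and 42%: this step lies at the lower edge of that span, within a point of its end. These steps split at their median reaction energy, -35.3 kcal/mol: the more downhill half has its saddle points at a median of 38%, the other half at 39%: within a point of each other: in this class the two halves do not part; this step is of the more downhill half. Three classes computed alike, in the order of their median reaction energies, each with that median and with the median of how far the bonds have come at its saddle points: this step's class, 376 steps: -35.3 kcal/mol, 39%; a gas-phase four-centre addition of a single alcohol molecule across the carbonyl group of a ketene, 30 steps: -10.6 kcal/mol, 49%; a loss of carbon monoxide from a pyrrole-2,3-dione to an imidoylketene, 227 steps: +38.0 kcal/mol, 74%. In this step's class the bonds have come within 3 points of the class's median in eight of ten or more of the steps: so much to allow for on a next step of the class. At the more reliable ωB97M-V/def2-TZVP the median reaction energy for the loss of carbon monoxide from a pyrrole-2,3-dione to an imidoylketene would be about +29 kcal/mol in place of +38.0 kcal/mol.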